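We start with what the forecaster has in front of it: the structures, the bonds that change, the level and the medium. It has no number from the calculation, neither an energy nor a length. We write the reaction on the board: `O=c1o[c:7](C(F)(F)F)[cH:5][cH:3][cH:2]1.OC[C:1]#[CH:4]>>O=C1O[C@:7]2(C(F)(F)F)[CH:5]=[CH:3][C@H:2]1[C:1](CO)=[CH:4]2`. The step drawn here, read from left to right, is a Diels-Alder reaction of a 2-pyrone with an alkyne. Partner A is `O=c1[cH:2][cH:3][cH:5][c:7](C(F)(F)F)o1`, which bears C2, C3, C5 and C7, and partner B is `[CH:4]#[C:1]CO`, which bears C1 and C4.

Let us read the drawing. C2 stands next to the ring carbonyl, and C7 carries the trifluoromethyl group and the ring oxygen. On partner B, C1 carries the hydroxymethyl group and C4 a hydrogen. Two bonds form, C2-C1 and C7-C4. In the ring, C3-C5 rises to a double bond, while C2-C3 and C5-C7 drop to single bonds. The triple bond C1-C4 ends as a double bond.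

The forecaster reasoned that partner A would have to surrender the delocalisation of its ring. It argued that the alkyne would bring no strong acceptor to the meeting. It thought that the trifluoromethyl group and the ring carbonyl would trim the barrier somewhat. The forecaster concluded that the loss of ring delocalisation would weigh on the barrier all the same.

Then the two forming bonds. The forecaster expected the trifluoromethyl group to stand in the way of C4, so that C7-C4 should be the longer of the two. It mistook C2 for the most electrophilic end of the four carbons, which in this pyrone is C7, and reasoned that C1 would best stabilise developing charge. It expected C2-C1 to be the shorter bond on both counts. The forecaster expected a central transition state, neither close to the reactants nor close to the product.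

Now we turn to the calculation. It locates a saddle point with a single imaginary frequency of 472i cm-1. The path has a single stage.

How high is the climb? The level is ωB97M-V/def2-TZVP//B3LYP-D3(BJ)/def2-SVP in the gas phase and the energies are given in electronic energy, unless something else is named; a barrier is counted from the separated molecules. We write up a barrier in electronic energy above the separated molecules at B3LYP-D3(BJ)/def2-SVP in the gas phase that comes to 15.8 kcal/mol. Beside it goes a barrier in electronic energy above the separated molecules at ωB97M-V/def2-TZVP//B3LYP-D3(BJ)/def2-SVP in the gas phase that comes to 20.0 kcal/mol. The blind forecast of 27.0 kcal/mol for the barrier in electronic energy above the separated molecules at ωB97M-V/def2-TZVP//B3LYP-D3(BJ)/def2-SVP in the gas phase came out 7.0 kcal/mol too high.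

What does each partner pay to reach that shape? The electronic distortion energy of partner A at B3LYP-D3(BJ)/def2-SVP in the gas phase, 20.6 kcal/mol, is larger than that of partner B, 12.2 kcal/mol. Set against that stands an electronic interaction energy of -17.1 kcal/mol between the two distorted partners at the transition state at B3LYP-D3(BJ)/def2-SVP in the gas phase. For the step as a whole, the calculation has a reaction energy of -43.9 kcal/mol in electronic energy between the separate, relaxed molecules of the two sides at ωB97M-V/def2-TZVP//B3LYP-D3(BJ)/def2-SVP in the gas phase.

Let us look at the geometry of the saddle point. The optimised structure has C2-C1 measuring 2.34 Å at the transition state. The forecast of 2.22 Å for C2-C1 came out 0.12 Å too short, which counts as a hit. The other forming bond appears with C7-C4 measuring 2.14 Å. The forecast of 2.40 Å for C7-C4 came out 0.26 Å too long. The forecast that C2-C1 would be the shorter forming bond does not hold: it is the longer. The path closes with C2-C1 measuring 1.53 Å at the product end of the path and C7-C4 measuring 1.52 Å.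

We need a scale for the bonds next. The bond orders are of Wiberg's kind, in the IAO basis and the charges are IAO charges, at B3LYP-D3(BJ)/def2-SVP. The forming bonds carry a bond order of 0.28 for C2-C1 at the transition state and a bond order of 0.37 for C7-C4. Around the ring we find a bond order of 1.45 for C3-C5, a bond order of 1.42 for C2-C3 and a bond order of 1.34 for C5-C7. The old triple bond stands at a bond order of 2.44 for C1-C4.

And the motion over the saddle point? C2-C1 makes up 44% of the stretching of the two forming bonds in the imaginary mode, and C7-C4 makes up 56% of the stretching of the two forming bonds in the imaginary mode. The calculation assigns the pair a synchronicity of 0.86 at the transition state.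

How far along the path are we at that point? C2-C1 has covered 28% of the way to its product bond order at the transition state, and C7-C4 has covered 37% of the way to its product bond order. The two forming bonds have made 33% of their change in bond order on average. The blind forecast that the transition state would be central does not hold: the saddle point is early.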